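`Clc1ccc([C:9]#[N+:4][S-:7])cc1.CO[C:2]#[C:5]C`

Two bonds have to be made, C9-C5 and S7-C2, and no bond has to be broken outright in the reaction as drawn, `Clc1ccc([C:9]#[N+:4][S-:7])cc1.CO[C:2]#[C:5]C>>CO[c:2]1[s:7][n:4][c:9](-c2ccc(Cl)cc2)[c:5]1C`. As drawn, from left to right, this step is a 1,3-dipolar cycloaddition of a nitrile sulfide to an alkyne.

On the left, `Clc1ccc([C:9]#[N+:4][S-:7])cc1` holds the chain C9, N4, S7. C9 is triply bonded to N4 and carries a chlorophenyl ring, with the chlorine para to C9. N4 bears the formal positive charge and S7 the formal negative charge. The other partner, `CO[C:2]#[C:5]C`, has its triple bond between C2 and C5. C2 carries a methoxy group and C5 a methyl group.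

On the right, `CO[c:2]1[s:7][n:4][c:9](-c2ccc(Cl)cc2)[c:5]1C` holds a five-membered ring. Going round it, one meets C2, S7, N4, C9 and C5. S7 has N4 as its only neighbour on the left; on the right it has N4 and C2. C9 has N4 and a carbon of the chlorophenyl ring on the left, and C5 joins these on the right. C2 has the methoxy oxygen and C5 on the left, and S7 joins them on the right. C5 has the methyl carbon and C2 on the left, and C9 joins them on the right. Sulfur thus ends on the carbon with the methoxy group, and C9 on the carbon with the methyl group. C9-N4 and C5-C2, both triple on the left, stand in the ring on the right.

Two conventions are needed for the numbers. Barriers are counted from the complex of the two partners; unless something else is named they are given in electronic energy, in the gas phase, at B3LYP-D3(BJ)/def2-SVP. The bond orders are of Wiberg's kind, in the IAO basis.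

Where do C9 and C5, and S7 and C2, stand near the start of the stretch in which the bonds change? In the calculation, at 2% of the stretch of the path in which the bonds change the electronic energy at B3LYP-D3(BJ)/def2-SVP in the gas phase is 16.2 kcal/mol above the complex of the two partners, with C9-C5 at 2.74 Å (bond order 0.04), S7-C2 at 2.80 Å (0.08).

Where does the transition state lie? The transition state lies at 25% of the stretch of the path in which the bonds change. Judged by how far the bond changes have come, the transition state is early.

How high does it stand? The calculation finds a barrier of 20.3 kcal/mol in electronic energy above the complex of the two partners at B3LYP-D3(BJ)/def2-SVP in the gas phase. Beside it stands a barrier of 20.9 kcal/mol in electronic energy above the complex of the two partners at ωB97M-V/def2-TZVP//B3LYP-D3(BJ)/def2-SVP in the gas phase. The path runs in one stage.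

The bonds to follow remain C9-C5 and S7-C2. How far have they come towards the new ring late in the stretch? In the computed path, at 96% of the stretch of the path in which the bonds change the electronic energy at B3LYP-D3(BJ)/def2-SVP in the gas phase is 53.4 kcal/mol below the complex of the two partners, with C9-C5 at 1.49 Å (bond order 1.16), S7-C2 at 1.88 Å (1.05). The point at 96% of that stretch is not the path's end: its energy stands 20.9 kcal/mol above the minimum at the product end of the path. For the whole step the calculation gives a reaction energy of -74.3 kcal/mol in electronic energy between the minima at the two ends of the path at B3LYP-D3(BJ)/def2-SVP in the gas phase. With the geometries unchanged, a better level, ωB97M-V/def2-TZVP, gives this step a reaction energy of -84.3 kcal/mol.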